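As drawn, `C=C/[CH:8]=[N+:3](/C)[CH2-:6]` carries a vinyl group and one hydrogen on C8 and two hydrogens on C6, while N3, the atom between these two carbons, bears a methyl group. Its formal charges stand on neighbouring atoms: plus on N3, which is doubly bonded to C8, and minus on C6, which is singly bonded to N3. The partner, `C[C:4]#[C:9]CO`, is a primary alcohol with a carbon-carbon triple bond between C4 and C9. A methyl group sits on C4 and a hydroxymethyl group on C9, and neither of these two carbons bears a hydrogen. Two bonds form when the molecules meet: C8-C4 joins the vinyl-bearing carbon to the methyl-bearing carbon, and C6-C9 joins the methylene end to the hydroxymethyl-bearing carbon. In the same step C8-N3 drops to a single bond and C4-C9 drops to a double bond. The product, `C=C[C@@H:8]1[N:3](C)[CH2:6][C:9](CO)=[C:4]1C`, holds a new ring of five atoms, in which N3 links C8 and C6. N3 is now a neutral amine nitrogen with three single bonds, and C8, with its hydrogen and vinyl group, is a stereocentre. We have computed 33 reactions of this reaction's class ourselves and counted them into a card (the numbers of one class's reactions, counted together); as drawn, each of them is a 1,3-dipolar cycloaddition of an azomethine ylide to an alkyne; they all pair an azomethine ylide with ethyne or a disubstituted alkyne; for each the path counted is the one that takes the dipole in the form with the group on its substituted carbon end trans to its N-methyl group. A barrier counts from the separated molecules; all energies are electronic, at ωB97M-V/def2-TZVP//B3LYP-D3(BJ)/def2-SVP in the gas phase. On the card the middle eight tenths of the barriers run from -4.0 kcal/mol to 3.3 kcal/mol, around a median of 1.2 kcal/mol; a minus sign means a saddle point that lies below the separated molecules. The card's test on itself: each member is left out in turn and given the median of the others; the mean absolute error is 2.0 kcal/mol, and 58% of the estimates lie within two kcal/mol. For this reaction, left out of the count, the card says 1.2 kcal/mol. The barrier that the calculation finds for this reaction is 1.1 kcal/mol. This reaction's barrier falls inside the span of eight of ten of the card's barriers. Estimate and calculation lie 0.1 kcal/mol apart, the estimate too high; on the mean the card errs by 2.0 kcal/mol, so this miss is the smaller. The card tells the two forming bonds by their length: in each of its reactions the shorter one and the longer one; at the saddle point, the shorter forming bond (C6-C9 here) spans 2.28 Å to 2.46 Å over the card's middle eight tenths, is estimated at 2.37 Å and calculated at 2.31 Å; the longer forming bond (C8-C4 here) spans 2.49 Å to 2.73 Å over the card's middle eight tenths, is estimated at 2.56 Å and calculated at 2.62 Å.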